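`CN(C)C(=O)C[C@@:3]1([F:4])[N:6]=[N:1]1`

Fluorine F4 and a methylene group bearing a dimethylamide group sit on C3, the reacting carbon of `CN(C)C(=O)C[C@@:3]1([F:4])[N:6]=[N:1]1>>CN(C)C(=O)C[C:3][F:4].[N:6]#[N:1]`. As drawn, from left to right, this step is a loss of dinitrogen from a diazirine to a carbene. The reactant, `CN(C)C(=O)C[C:3]1([F:4])[N:6]=[N:1]1`, is a neutral molecule with a three-membered ring made of one carbon atom and two nitrogen atoms. Within that ring, C3 is singly bonded to N1 and to N6, and a double bond joins N1 and N6. Neither nitrogen carries a substituent: the neighbours of each are C3 and the other nitrogen. Outside the ring, the methylene carbon links C3 to the carbonyl carbon of the amide, whose nitrogen bears two methyl groups. Two bonds break, C3-N6 and C3-N1. No pair of atoms is newly bonded on the product side, and N6-N1 rises to a triple bond. That side holds two separate molecules. One of them, `CN(C)C(=O)C[C:3][F:4]`, is the carbene, in which C3 has two neighbours, F4 and the methylene carbon. The other, `[N:6]#[N:1]`, is dinitrogen, built from N1 and N6. The comparison is of electronic energies in the gas phase; by reaction energy is meant the difference between the separate, relaxed molecules of the two sides; the geometries come from B3LYP-D3(BJ)/def2-SVP and stay the same at both levels. At B3LYP-D3(BJ)/def2-SVP this step's reaction energy is 13.1 kcal/mol; at ωB97M-V/def2-TZVP it is 6.9 kcal/mol: the reaction energy shifts by -6.2 kcal/mol. Among the 107 steps counted for this class, the median shift is -6.2 kcal/mol and eight of ten fall between -6.8 kcal/mol and -5.3 kcal/mol; among those counted, this step lies inside that span. On a further step of the class, the class's rule gives its reaction energy at ωB97M-V/def2-TZVP as the one at B3LYP-D3(BJ)/def2-SVP less 6.2 kcal/mol, usually to within 0.9 kcal/mol, that span's farthest reach from its median; it is the shift's spread that the margin measures: how near either level comes to the true value is another matter. On this step 13.1 kcal/mol less 6.2 kcal/mol gives 6.9 kcal/mol, which is the value computed at ωB97M-V/def2-TZVP to the tenth.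

How often such an estimate holds was counted on some computed cases of the class; for further cases it may hold less often.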